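Let us look first at what surrounds the reacting atoms, with the reaction on the board: `c1c(cccc1)C1C(N([C@@H](c2c[nH]c3ccccc32)[C:3]([O-:9])=O)C(C=1)=O)=O.[Br:1][CH2:6]C=C>>c1([C@H](N2C(=O)C=C(C2=O)c2ccccc2)[C:3](=O)[O:9][CH2:6]C=C)c[nH]c2ccccc21.[Br-:1]`. On the left, O9 is an oxygen of a carboxylate, and its carbon C3 is bonded to a stereocentre. That stereocentre carries an indole ring and the nitrogen of an imide ring, and the imide ring bears a phenyl group on its carbon-carbon double bond. The carboxylate holds the formal negative charge, while the allyl bromide is neutral. In that partner, C6 is a methylene carbon that holds Br1 and a vinyl group.

What happens here is a halide displacement at carbon by a carboxylate.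

Two bonds change as drawn: O9-C6 forms and C6-Br1 breaks.

Before any numbers, we can ask what a forecaster would make of these structures. The forecaster reasoned that the two partners would have to give up some of their binding to each other. It thought the carboxylate would be a fairly weak nucleophile because its charge would be spread over two oxygens. The imide nitrogen and its carbonyl groups should withdraw further electron density. The forecaster expected the vinyl group next to C6 to stabilise the saddle point. Bromide should be a good leaving group. The forecaster concluded that the barrier would come from a balance of these effects. It expected the step to release energy, and it reasoned that the carbon-oxygen bond would be long at the saddle point with the carbon-bromine bond stretched.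

Now we turn to the computed structures. For reference they give C6-Br1 of length 1.98 Å at the reactant end of the path and O9-C6 measuring 1.46 Å at the path's product end. Next comes 2.06 Å for O9-C6 and 2.48 Å for C6-Br1 at the saddle point, along with an angle O9-C6-Br1 of 167° at the saddle point. On the oxygen side, the blind forecast of 2.02 Å for O9-C6 in the transition state came out 0.04 Å too short. The guess of 2.33 Å for C6-Br1 proved 0.15 Å too short.

Charges and Wiberg bond orders come from GFN2-xTB. How far have the bonds changed? We read O9-C6 with a bond order of 0.28 at the transition state and C6-Br1 with a bond order of 0.47, and on the carboxylate side we read C3-O9 with a bond order of 1.41.

How high is the climb? A neural network potential named OrbMol v2 provided the geometries and energies. Values are gas-phase electronic energy, measured from the complex of both partners, if nothing else is said. For this step the computation finds a barrier of 14.6 kcal/mol. The blind guess of 16.0 kcal/mol for the barrier lay 1.4 kcal/mol too high. The path was followed from one starting conformer. The potential mimics ωB97M-V/def2-TZVPD.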